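`O[C:4]1=[C:9](O)C[CH2:5][C:6]1=[O:1]`

A: Begin with the ring of reacting atoms: C4, C6, C5 and C9, four of them. In `O[C:4]1=[C:9](O)C[CH2:5][C:6]1=[O:1]` the chain runs C9, C4, C6, C5, and the pair C5 and C9 has no bond between them.

B: And the product?

A: It is `O[C:4](=[C:6]=[O:1])[C:9]1(O)C[CH2:5]1`. C5-C9 forms and C5-C6 breaks. The methylene carbon C5 leaves the carbonyl carbon C6 and ends up on C9, the carbon that carries a hydroxyl group.

B: So the five-membered ring of the starting molecule is gone. C9, C5 and the other methylene carbon make a three-membered ring in the product, and C6 stays attached to C4 and O1 alone.

A: Yes. As drawn, C4-C9 drops to a single bond and C4-C6 rises to a double bond, so C4, C6 and O1 carry two double bonds in a row.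

B: Then my questions. How long are the two bonds of C5 at each end of the stretch in which the bonds change? Where on that stretch does the transition state lie? How high is it? Do the changes come in one go or in separate stages?

A: Two conventions come in here. For all that concerns bonding, the bond orders are of Wiberg's kind, in the IAO basis and the charges are IAO charges. For the energies, unless something else is named, an energy here is an electronic energy at B3LYP-D3(BJ)/def2-SVP in the gas phase, and a barrier is counted from the minimum at the reactant end of the path.

B: Start at the reactant end and look at C5, with its old partner C6 and its new partner C9.

A: In the calculation, 3% into the stretch of the path in which the bonds change, the electronic energy at B3LYP-D3(BJ)/def2-SVP in the gas phase stands at 42.9 kcal/mol above the minimum at the reactant end of the path; C5-C9 is 2.18 Å long (bond order 0.04), C5-C6 is 1.66 Å long (0.89).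

B: Now to the shape of the path between the two ends.

A: On that count along the path the bonds change in one stage. For the new bond, C5-C9 reaches half of its change at 58% of the stretch of the path in which the bonds change, and for the old one, C5-C6 reaches half of its change at 46% of that stretch.

B: And the saddle point itself?

A: On the computed path the transition state comes at 58% of that stretch, and judged by how far the bond changes have come, the transition state is central.

B: How high does it stand?

A: The path's own top corresponds to a barrier of 82.5 kcal/mol in electronic energy above the minimum at the reactant end of the path at B3LYP-D3(BJ)/def2-SVP in the gas phase. A single-point energy on the same geometries yields a barrier of 83.5 kcal/mol in electronic energy above the minimum at the reactant end of the path at ωB97M-V/def2-TZVP//B3LYP-D3(BJ)/def2-SVP in the gas phase.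

B: Then go past the top to the product end. What do the same two distances from C5 look like there, and where does the energy stand?

A: At that end, 96% into the stretch of the path in which the bonds change, the electronic energy at B3LYP-D3(BJ)/def2-SVP in the gas phase stands at 67.9 kcal/mol above the minimum at the reactant end of the path; C5-C9 is 1.58 Å long (bond order 0.87), C5-C6 is 2.51 Å long (0.04).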